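The drawn reaction is `CCC[C:9]#[N+:6][S-:2].C=CC[CH:5]=[CH2:3]>>C=CC[C@H:5]1[S:2][N:6]=[C:9](CCC)[CH2:3]1`. On the left, C9 carries a propyl group and is joined to N6, and N6 is joined to S2. The formal charges are plus on N6 and minus on S2. S2 carries nothing beyond N6. In the other molecule, C3 is a methylene end with two hydrogens. C5, its neighbour across the double bond, carries one hydrogen and a chain of three carbons that ends in a second double bond. That second double bond is drawn unchanged on the right.

The step drawn here, read from left to right, is a 1,3-dipolar cycloaddition of a nitrile sulfide to an alkene.

Two bonds form, C9-C3 and S2-C5. C3-C5 drops to a single bond. C9-N6 is drawn triple on the left and double on the right. The bond between sulfur and nitrogen stands on both sides of the arrow. The drawn product holds a five-membered ring of sulfur, nitrogen and three carbons. In that ring C9 keeps the propyl group and C5 keeps the chain, and C5 is a stereocentre as drawn.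

For the numbers that come next, the level is B3LYP-D3(BJ)/def2-SVP in the gas phase and the energies are given in electronic energy, unless something else is named; a barrier is counted from the complex of the two partners. The bond orders are of Wiberg's kind, in the IAO basis.

Where does the transition state lie? The transition state comes at 35% of the stretch of the path in which the bonds change. The atoms to look at there are C9 with C3 and S2 with C5: at 35% of the stretch of the path in which the bonds change the electronic energy at B3LYP-D3(BJ)/def2-SVP in the gas phase is 12.1 kcal/mol above the complex of the two partners, with C9-C3 at 2.22 Å (bond order 0.29), S2-C5 at 2.81 Å (0.24).

How far have the bond changes come at the transition state? Judged by how far the bond changes have come at the transition state, 27% on average (under 40% early, over 60% late), the transition state is early; the per cent of the stretch says where it lies on the way, which is another measure.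

How high is the barrier? The calculation gives a 12.1 kcal/mol barrier in electronic energy above the complex of the two partners at B3LYP-D3(BJ)/def2-SVP in the gas phase. Beside it stands a 15.4 kcal/mol barrier in electronic energy above the complex of the two partners at ωB97M-V/def2-TZVP//B3LYP-D3(BJ)/def2-SVP in the gas phase.

Along the path the bonds change in one stage. Past the transition state, the atoms to look at are again C9 with C3 and S2 with C5: at 98% of the stretch of the path in which the bonds change the electronic energy at B3LYP-D3(BJ)/def2-SVP in the gas phase is 25.7 kcal/mol below the complex of the two partners, with C9-C3 at 1.54 Å (bond order 0.97), S2-C5 at 2.13 Å (0.86).

The point at 98% of that stretch is not the path's end: its energy stands 10.9 kcal/mol above the minimum at the product end of the path. In the calculation the step has a reaction energy of -36.6 kcal/mol in electronic energy between the minima at the two ends of the path at B3LYP-D3(BJ)/def2-SVP in the gas phase. On the same geometries the more reliable ωB97M-V/def2-TZVP gives this step a reaction energy of -44.5 kcal/mol.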